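`O=c1o[cH:8][cH:6][cH:7][cH:5]1.C[C:3](C)=[CH:1]Cl>>C[C:3]1(C)[C@H:5]2C(=O)O[C@H:8]([CH:6]=[CH:7]2)[C@@H:1]1Cl`

`O=c1o[cH:8][cH:6][cH:7][cH:5]1.C[C:3](C)=[CH:1]C=O>>C[C:3]1(C)[C@H:5]2C(=O)O[C@H:8]([CH:6]=[CH:7]2)[C@@H:1]1C=O`

Each of the two reactions drawn here, read from left to right, is a Diels-Alder reaction of a 2-pyrone with an alkene.

The pyrone is the same in the chloro member and the formyl member, and it reacts through the same atoms in each. It is a six-membered ring with the ring oxygen beside the carbonyl carbon, and the carbons C5, C7, C6 and C8 make up the rest of the ring. C5 stands next to the carbonyl carbon, C8 next to the ring oxygen, and these two are the ends of the diene. The alkene in each member has the double bond C3-C1, with two methyl groups on C3. Two bonds form: C5-C3 and C8-C1. As drawn, no bond breaks. C3-C1 drops to a single bond, as do C5-C7 and C6-C8, and C7-C6 rises to a double bond. The one group that is changed sits directly on C1, an atom that gains a new bond: a chlorine atom in the chloro member, a formyl group in the formyl member. C1 also carries one hydrogen. Each product is a bicyclic lactone, with C5 and C8 linked by three bridges of two atoms each: the ester unit of the old ring, C7-C6, and C3-C1.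

A gap is called only where it is larger than 1.0 kcal/mol; electronic energy and the level B3LYP-D3(BJ)/def2-SVP hold for every barrier here; the energies in both media rest on the geometries optimised in the gas phase; a barrier means, for both members, the height above the separated molecules. The chloro member's barrier stands at 18.6 kcal/mol and the formyl member's at 16.5 kcal/mol in the gas phase, a gap of 2.1 kcal/mol with the formyl member as the lower. In a conductor-like polarizable continuum model of toluene the calculation gives 18.9 kcal/mol for the chloro member and 17.0 kcal/mol for the formyl member: the two lie 1.9 kcal/mol apart, and the formyl member has the lower barrier. The change from the gas phase to the conductor-like model of toluene moves the chloro member's barrier by +0.3 kcal/mol and the formyl member's by +0.5 kcal/mol: the gap (the formyl member's barrier less the chloro member's) goes from -2.1 kcal/mol to -1.9 kcal/mol and so moves by 0.2 kcal/mol. For the 178 pairs counted in this class, which 125 reactions make up, by size, the median move is 0.3 kcal/mol for a barrier and 0.3 kcal/mol for a gap, and eight gaps of ten move by 0.6 kcal/mol or less; among the 128 pairs with a called gap in the gas phase the order is the same in the conductor-like model of toluene for 120, the other way round for none and too close to call for 8; this pair is one of those counted. With a further pair of the class in view, the estimate of the gap in the conductor-like model of toluene is the gap in the gas phase, to within 0.6 kcal/mol in eight cases of ten; a barrier by itself moves by 0.3 kcal/mol in the median, no further than a gap (0.3 kcal/mol); these numbers leave aside how near the continuum model comes to the truth. Worked on this pair: a move of 0.2 kcal/mol, within the 0.6 kcal/mol that eight of ten keep; the formyl member has the lower barrier in the gas phase and in the conductor-like model of toluene alike: the order holds.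

How often such an estimate holds was counted on some computed cases of the class; for further cases it may hold less often.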